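At the reactant end of the path no bond has yet started to change, and the whole system is one molecule. The reaction as drawn is `COC(=O)[C:2]1=[C:9](C=O)[C@@H:5]2[CH:3]=[CH:10][C@H:8]1[CH2:11][CH2:6]2>>COC(=O)[c:2]1[c:9](C=O)[cH:5][cH:3][cH:10][cH:8]1.[CH2:11]=[CH2:6]`. The step drawn here, read from left to right, is a retro-Diels-Alder loss of an alkene from a bicyclooctadiene to an arene.

The reactant `COC(=O)[C:2]1=[C:9](C=O)[C@@H:5]2[CH:3]=[CH:10][C@H:8]1[CH2:11][CH2:6]2` is a bicyclic diene. Its two bridgehead carbons, C5 and C8, each carry one hydrogen, and three bridges of two carbons each join them. One bridge consists of C9 and C2, drawn with a double bond between them. Another consists of C3 and C10, also drawn double. The remaining bridge consists of C6 and C11, two methylene carbons joined by a single bond. Any two bridges close a six-membered ring with the bridgeheads, so three such rings can be traced in the drawing. The ring that holds both double bonds runs through C2, C9, C5, C3, C10 and C8, and this is the ring that remains in the product.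

The substituents all stand on one bridge. C2 bears the methyl ester group and C9 bears the formyl group, while C3 and C10 each carry one hydrogen. C5 is thus bonded to the formyl-bearing carbon, and C8 to the ester-bearing carbon. The two bonds that break therefore start from bridgeheads with different neighbours as drawn: C5-C6 from the carbon next to C9, and C8-C11 from the carbon next to C2.

In this step C5-C6 and C8-C11 break, and no bond forms between atoms that were unbonded in the reactant. The two methylene carbons leave as ethene, `[CH2:11]=[CH2:6]`, and C11-C6 rises to a double bond. The remaining atoms make up `COC(=O)[c:2]1[cH:8][cH:10][cH:3][cH:5][c:9]1C=O`, a benzene ring with the ester group on C2 and the formyl group on the neighbouring C9. Within that ring, C5-C9, C5-C3, C2-C8 and C8-C10 gain double-bond character, and C9-C2 and C10-C3, drawn double in the reactant, give up double-bond character. C5 and C8, each bonded to four atoms in the reactant, are each bonded to three in the arene.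

A bond's progress is the share made of its change in Wiberg bond order from end to end of the path; the energies, electronic, in the gas phase, at B3LYP-D3(BJ)/def2-SVP, count from the minimum at the reactant end of the path. 29.4 kcal/mol is the barrier, -1.0 kcal/mol the reaction energy. The saddle point in numbers: C5-C6 2.10 Å (bond order 0.46) and C8-C11 2.12 Å (bond order 0.45). On the mean the two breaking bonds have come 52% of their way at the saddle point; the 125 steps of its class computed alike show a median of 51%, eight of ten between 49% and 53%: this step lies at the upper edge of that span, within a point of its end. Halved at the median of their reaction energies, -4.9 kcal/mol, these steps show a median of 50% at the saddle points of the more downhill half and of 52% in the other half: in this class the bonds have come less far at the saddle points of the more downhill steps; this step is of the less downhill half. Its class beside two others computed alike, in the order of their median reaction energies; each gives that median and the median of how far the bonds have come at the saddle points: 158 steps of the kind a 1,3-dipolar cycloaddition of a nitrile oxide to an alkyne: -76.0 kcal/mol, 18%; 53 steps of the kind a [2+2] cycloaddition of a ketene with an alkene to a cyclobutanone: -28.4 kcal/mol, 41%; this step's own class, 125 steps: -4.9 kcal/mol, 51%. Eight of ten or more of the steps of this step's class keep within 2 points of its median; allow for as much on a next step of the class; less far the more downhill that next step is. With the geometries unchanged, a better level, ωB97M-V/def2-TZVP, gives this step a barrier of 35.5 kcal/mol and a reaction energy of +3.1 kcal/mol. In electronic energy the step is therefore uphill, not downhill. At ωB97M-V/def2-TZVP the median reaction energy for this step's class would be about 0 kcal/mol in place of -4.9 kcal/mol.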